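`COC(=O)[C:9](C#N)=[N+:1]=[N-:3].CC(=O)[C:4](C)=[CH2:6]`

The bonds change in a ring of five atoms, C9, N1, N3, C6 and C4, in the reaction `COC(=O)[C:9](C#N)=[N+:1]=[N-:3].CC(=O)[C:4](C)=[CH2:6]>>COC(=O)[C@@:9]1(C#N)[N:1]=[N:3][CH2:6][C@:4]1(C)C(C)=O`. The reactant that supplies three of these atoms is methyl cyanodiazoacetate. Its C9 bears a methyl ester group and a cyano group and is doubly bonded to N1, which has a positive formal charge, and N1 is doubly bonded to the terminal N3, which has a negative formal charge. The partner, methyl isopropenyl ketone, supplies the other two atoms through its carbon-carbon double bond. In this molecule C4 bears a methyl group and an acetyl group, and C6 is the unsubstituted methylene end. C9-C4 forms between the carbon end of the three-atom chain and the substituted carbon of the partner, and N3-C6 forms between the terminal nitrogen and the methylene end. C9-N1 drops to a single bond, and C4-C6 drops to a single bond. The product holds a new ring of five atoms with a nitrogen-nitrogen double bond in it. C9 and C4 are now adjacent ring carbons and stereocentres, each bearing no hydrogen; C6 is a ring methylene bonded to N3; N1 and N3 carry no formal charge.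
A card (the numbers of one class's reactions, counted together) of this reaction's class rests on 30 reactions that we have computed ourselves; each is, as drawn, a 1,3-dipolar cycloaddition of a diazo compound to an alkene; these reactions all pair a diazo compound with 1,1-dicyanoethene, N-allylmaleimide, or a monosubstituted or 1,1-disubstituted alkene; of each the card counts the path that bonds the substituted carbon of the alkene to the carbon end of the dipole. A barrier counts from the separated molecules; all energies are electronic, at ωB97M-V/def2-TZVP//B3LYP-D3(BJ)/def2-SVP in the gas phase. With 14.1 kcal/mol as their median, eight of ten of the card's barriers fall between 9.1 kcal/mol and 20.5 kcal/mol. The card's test on itself: each member is left out in turn and given the median of the others; the mean absolute error is 3.9 kcal/mol, and 30% of the estimates lie within two kcal/mol. The card's estimate for this reaction, made without it, comes to 14.0 kcal/mol. 21.6 kcal/mol is the barrier from this reaction's own calculation. Among the card's barriers this one lies over the upper end of the span that holds eight of ten. By 7.6 kcal/mol the estimate is too low: a miss larger than the card's mean error, 3.9 kcal/mol. At the saddle point, for C9-C4 the card's middle eight tenths run from 2.26 Å to 2.42 Å, the card's estimate is 2.32 Å, the calculated length 2.41 Å; for N3-C6 the card's middle eight tenths run from 1.92 Å to 2.17 Å, the card's estimate is 2.10 Å, the calculated length 1.93 Å.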